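As drawn, both partners carry their substituents on or right beside the atoms that react. In `C[N+:9](=[CH2:4])[CH2-:3]` the nitrogen N9 bears a methyl group and stands between two methylene ends, with a double bond to C4 and a single bond to C3. In `CN(C)[CH:7]=[CH2:5]` a dimethylamino group sits on C7, which is doubly bonded to the terminal methylene carbon C5. The product `C[N:9]1[CH2:4][CH2:5][C@H:7](N(C)C)[CH2:3]1` is a ring of five atoms, C3, N9, C4, C5 and C7, with the methyl group on N9 and the dimethylamino group on C7.

Setting the two sides against each other, C4-C5 forms and C3-C7 forms, so two new carbon-carbon bonds close the ring. C4-N9 drops to a single bond, and C5-C7 drops to a single bond. For the discussion of these changes, bond orders are Wiberg bond orders in the IAO basis and charges are IAO charges.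

What stays open can be put as questions. Where along the path does the transition state lie? How high is the barrier from the complex? At which point does each of the two new bonds reach half of its change? And how many stages does the path have?

The energies need a convention of their own: the level is B3LYP-D3(BJ)/def2-SVP in the gas phase and the energies are given in electronic energy, unless something else is named; a barrier is counted from the complex of the two partners. Near the reactant end of the stretch, the atoms to look at are the two pairs that become bonded, C4 with C5 and C3 with C7. At 1% of the stretch of the path in which the bonds change the electronic energy at B3LYP-D3(BJ)/def2-SVP in the gas phase is 3.8 kcal/mol above the complex of the two partners, with C4-C5 at 2.92 Å (bond order 0.05), C3-C7 at 3.01 Å (0.05).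

The next place to look is the saddle point. The transition state lies at 41% of the stretch of the path in which the bonds change, and judged by how far the bond changes have come, the transition state is early. For this saddle point the calculation gives a barrier in electronic energy above the complex of the two partners at B3LYP-D3(BJ)/def2-SVP in the gas phase that comes to 8.6 kcal/mol, set beside a barrier in electronic energy above the complex of the two partners at ωB97M-V/def2-TZVP//B3LYP-D3(BJ)/def2-SVP in the gas phase that comes to 9.6 kcal/mol.

Past the saddle point, the two new bonds are the thing to watch. C4-C5 reaches half of its change at 51% of the stretch of the path in which the bonds change, and C3-C7 reaches half of its change at 57% of that stretch. Further along the stretch, the same two distances and their bond orders come up again. At 74% of the stretch of the path in which the bonds change the electronic energy at B3LYP-D3(BJ)/def2-SVP in the gas phase is 11.3 kcal/mol below the complex of the two partners, with C4-C5 at 1.83 Å (bond order 0.83), C3-C7 at 2.18 Å (0.67). As for the number of stages, the path has a single stage.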